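`C=C[N:3]=[N+:8]=[N-:1].c1coc(C[C:9]#[CH:6])n1>>C=C[n:3]1[n:8][n:1][cH:6][c:9]1Cc1ncco1`

`C=C[N:3]=[N+:8]=[N-:1].FC(F)(F)C[C:9]#[CH:6]>>C=C[n:3]1[n:8][n:1][cH:6][c:9]1CC(F)(F)F`

The pair shown is made of two reactions of a single class: from left to right as drawn, a 1,3-dipolar cycloaddition of an azide to an alkyne each time.

The oxazol-2-yl member and the trifluoromethyl member share their azide, which carries a vinyl group on N3 of the nitrogen chain N3, N8, N1. They also share the alkyne unit: its end carbon C6 bears hydrogen, and its inner carbon C9 bears a methylene group. On the left-hand side of each member stand two separate molecules, the azide and the alkyne. On the right-hand side of each member stands one molecule with a new five-membered ring. Two bonds form in both members, N3-C9 and N1-C6, and none of the drawn bonds breaks. The ring runs through N3, N8, N1, C6 and C9. The triple bond that joined C9 to C6 is gone, and the formal charges on N8 and N1 are gone with the azide. The one group that is changed hangs on the methylene carbon: an oxazol-2-yl group, bonded through the ring carbon between its oxygen and its nitrogen, in the oxazol-2-yl member, and a trifluoromethyl group in the trifluoromethyl member. On both sides of both members the methylene carbon stands between this group and C9: the group sits on no atom whose bonds change, and next to none.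

For both members the reaction energy is taken between the separate, relaxed molecules of the two sides, right-hand side less left-hand side; lower means more negative or less positive, and a lower member is named only where the two differ by more than 1.0 kcal/mol; only the medium changes; the reaction energies stay electronic and at B3LYP-D3(BJ)/def2-SVP; reactants and products keep their gas-phase structures, and the solvent model is applied to these in a single-point calculation.

In the gas phase the oxazol-2-yl member shows a reaction energy of -74.2 kcal/mol, the trifluoromethyl member one of -72.3 kcal/mol; the oxazol-2-yl member's reaction energy is the lower of the two, by 1.9 kcal/mol.

In a conductor-like polarizable continuum model of toluene, -74.6 kcal/mol is computed as the reaction energy of the oxazol-2-yl member, -73.2 kcal/mol as that of the trifluoromethyl member: a difference of 1.4 kcal/mol, and the oxazol-2-yl member lies lower.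

The difference, the trifluoromethyl member's reaction energy less the oxazol-2-yl member's, is itself a reaction energy: that of a formal exchange, the trifluoromethyl member's reaction run forwards and the oxazol-2-yl member's run backwards.

The oxazol-2-yl member's reaction energy shifts by -0.4 kcal/mol between the gas phase and the conductor-like model of toluene; the trifluoromethyl member's shifts by -0.9 kcal/mol; the difference reads +1.9 kcal/mol in the gas phase and +1.4 kcal/mol in the conductor-like model of toluene and so changes by 0.5 kcal/mol.

From 327 reactions of this class 420 pairs were formed and counted: 0.2 kcal/mol is the median size of a difference's change, 0.6 kcal/mol that of a reaction energy's shift; in eight pairs out of ten the change is 0.6 kcal/mol or less; a lower member can be named in the gas phase in 264 pairs: in the conductor-like model of toluene the same member is lower in 237, the other in none, and the call is too close in 27; this pair is part of that count.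

For a pair of the class that was not counted, the difference in the gas phase is kept as the estimate in the conductor-like model of toluene, with 0.6 kcal/mol either way covering eight cases out of ten; of the 264 ranked pairs the ranking survives in 237; for a single reaction energy the median shift is 0.6 kcal/mol, two times the difference's 0.2 kcal/mol or more; the 0.6 kcal/mol reflects how the differences scatter, not how accurate the continuum model is.

This pair: a change of 0.5 kcal/mol in the difference, within the 0.6 kcal/mol that covers eight pairs in ten; in the gas phase as in the conductor-like model of toluene, the lower reaction energy belongs to the oxazol-2-yl member.

How often such an estimate holds was counted on some computed cases of the class; for further cases it may hold less often.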